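`C1CCC(/[CH:4]=[S+:2]/[O-:5])C1.FC(F)(F)[C:9]#[CH:7]`

Notes for later: sulfine plus alkyne, worked from the drawing. On the sulfine, C4 carries one hydrogen and a cyclopentyl ring, and C4 is double-bonded to S2. S2 bears the formal positive charge and is joined to O5, which bears the formal negative charge. On the alkyne, C9 carries the trifluoromethyl group, and C7, at the other end of the triple bond, carries a hydrogen. The reaction as drawn: `C1CCC(/[CH:4]=[S+:2]/[O-:5])C1.FC(F)(F)[C:9]#[CH:7]>>FC(F)(F)[C:9]1=[CH:7][O:5][S:2][C@H:4]1C1CCCC1`.

The step drawn here, read from left to right, is a 1,3-dipolar cycloaddition of a sulfine (a thiocarbonyl oxide) to an alkyne.

Now the bookkeeping, straight from the drawing. Two bonds form: C4-C9 and O5-C7. C4-S2 drops to a single bond, and the triple bond C9-C7 ends as a double bond. The formal charges on S2 and O5 are gone in the product as drawn. The new ring has five members, running S2, O5, C7, C9, C4 around it, with the cyclopentyl ring still on C4 and the trifluoromethyl group still on C9.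

Open questions to carry along the path. Where does the transition state lie? How high is it? Do the two new bonds change together or one after the other?

The numbers need their setting. Barriers are counted from the complex of the two partners; unless something else is named they are given in electronic energy, in the gas phase, at B3LYP-D3(BJ)/def2-SVP. By bond order is meant the Wiberg bond order in the IAO basis, by charge the IAO charge.

Along the path, the things to look at are the two gaps that have to close, C4 to C9 and O5 to C7, and the energy that goes with them. At 25% of the stretch of the path in which the bonds change the electronic energy at B3LYP-D3(BJ)/def2-SVP in the gas phase is 12.0 kcal/mol above the complex of the two partners, with C4-C9 at 2.50 Å (bond order 0.14), O5-C7 at 2.20 Å (0.19).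

The next thing to locate is the top of the climb. Where on the stretch does it sit? The transition state lies at 39% of the stretch of the path in which the bonds change. Judged by how far the bond changes have come, the transition state is early.

How high is it? The step has a barrier in electronic energy above the complex of the two partners at B3LYP-D3(BJ)/def2-SVP in the gas phase that comes to 14.0 kcal/mol. Right beside it stands a barrier in electronic energy above the complex of the two partners at ωB97M-V/def2-TZVP//B3LYP-D3(BJ)/def2-SVP in the gas phase that comes to 21.7 kcal/mol.

How many stages does the path have? The path has a single stage.

Back to the two new bonds, at the top and over the stretch. Do they change together or one after the other? At the transition state, O5-C7 and C4-C9 are about equally far along. Taking each bond on its own, C4-C9 reaches half of its change at 54% of the stretch of the path in which the bonds change, and O5-C7 reaches half of its change at 52% of that stretch.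

Next, the same two gaps on the other side of the saddle point, with the bond orders as the numbers to set against the earlier stop. At 97% of the stretch of the path in which the bonds change the electronic energy at B3LYP-D3(BJ)/def2-SVP in the gas phase is 40.4 kcal/mol below the complex of the two partners, with C4-C9 at 1.69 Å (bond order 0.93), O5-C7 at 1.38 Å (1.07). The point at 97% of that stretch is not the path's end: its energy stands 26.2 kcal/mol above the minimum at the product end of the path. The step has a -66.6 kcal/mol reaction energy in electronic energy between the minima at the two ends of the path at B3LYP-D3(BJ)/def2-SVP in the gas phase. A basis as small as def2-SVP describes oxidised sulfur poorly. With the geometries unchanged, a better level, ωB97M-V/def2-TZVP, gives this step a reaction energy of -56.2 kcal/mol.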